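`CCOC(=O)c1c(/[N:7]=[N:5]/[N:2]2[CH2:4][CH2:1][O:3][CH2:8][CH2:6]2)sc(-c2ccccc2)c1C`

The part that moves here is the ring C4-C1-O3-C8-C6-N2, and everything else in the drawing hangs from its corner at N2.

`CCOC(=O)c1c(/[N:7]=[N:5]/[N:2]2[CH2:4][CH2:1][O:3][CH2:8][CH2:6]2)sc(-c2ccccc2)c1C`

What happens here is a morpholine ring leaving its chair. N2 carries the chain N5-N7, which reaches a thiophene that also bears an ethyl ester, a methyl group and a phenyl group. OrbMol v2, a neural network potential, gave the structures and energies. You asked what this motion costs, and the answer comes as a forecast from the drawing, then the calculation.

The forecaster began at N2, reasoning that its lone pair runs into the double bond between N5 and N7 and leaves that corner almost flat, much like an amide nitrogen. It judged that the electron-poor thiophene with its ester pulls on the chain and strengthens this effect, while those groups sit too far away to matter by bulk. For the ring, it started from the cost of a saturated carbocyclic chair reaching a twist-boat, then argued that O3 softens the torsions around it, though sharper puckering keeps the twist form somewhat costly. It thought a flat N2 works the other way, demanding little torsion at that corner and easing the path into the transition region. It treated the contacts between the chain and the hydrogens on C4 and C6 as a minor matter. In the end, it settled on a barrier a little below the carbocyclic value and a twist-boat clearly above the chair.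

From the chair the ring goes over to a twist-boat. Watch N2 along the way. In the chair the sum of the three bond angles at N2 is about 350°, at the transition state 360°, in the twist-boat about 355°. At the transition state the tilt about N5-N2, counted from flat, comes to about 0°.

Numbers mean electronic energy, gas phase, with barriers from the first minimum. The ring has to cross a barrier of 6.7 kcal/mol. Only one starting conformer was followed. The guess for the barrier, 9.5 kcal/mol, lay 2.8 kcal/mol too high. The second minimum sits 4.2 kcal/mol above the first. The guess for end minus start, 6.0 kcal/mol, lay 1.8 kcal/mol too high. The potential learned from ωB97M-V/def2-TZVPD. The twist-boat needs 2.5 kcal/mol for the reverse step. This is the first leg of a ring inversion; the way on to the other chair was not computed.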